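The first reactant, `[CH2:3]=[N+:4]([O-:8])CC(=O)OC`, holds a carbon-nitrogen double bond whose carbon, C3, is an unsubstituted methylene end. Its nitrogen, N4, carries a formal positive charge, the oxide oxygen O8 with a formal negative charge, and a methylene group that leads on to a methyl ester. The second reactant, `[CH2:7]=[C:5](C)[N+](=O)[O-]`, is an alkene. One of its carbons, C7, is again a bare methylene end; the other, C5, bears both a methyl group and a nitro group. With labels on the reacting atoms the whole change is written `COC(=O)C[N+:4](=[CH2:3])[O-:8].C[C:5]([N+](=O)[O-])=[CH2:7]>>COC(=O)C[N:4]1[CH2:3][CH2:7][C@@:5](C)([N+](=O)[O-])[O:8]1`. In the product `COC(=O)C[N:4]1[CH2:3][CH2:7][C@@:5](C)([N+](=O)[O-])[O:8]1` a ring of five atoms has closed, made up of N4, C3, C7, C5 and O8. C3-C7 forms and O8-C5 forms. C3-N4 drops to a single bond, and so does C7-C5. The nitro group and the methyl group end up on the ring carbon next to the ring oxygen, and that carbon is now a stereocentre. At the transition state the reacting atoms form a ring of five atoms, and its shape is exo.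

The drawn structures leave several things open. Where on the path does the transition state lie? How high is the barrier? Do the two new bonds change together or one after the other?

Two conventions are needed to follow the path. For the energies, what follows is electronic energy at B3LYP-D3(BJ)/def2-SVP in the gas phase wherever nothing else is named, with each barrier counted from the complex of the two partners. For the electronic quantities, the charges are IAO charges and the bond orders are of Wiberg's kind, in the IAO basis.

The place to look at is the top of the energy profile, with attention on the two contacts that close the ring, carbon to carbon on one side and oxygen to carbon on the other. In the calculation, at 38% of the stretch of the path in which the bonds change the electronic energy at B3LYP-D3(BJ)/def2-SVP in the gas phase is 8.2 kcal/mol above the complex of the two partners, with C3-C7 at 2.10 Å (bond order 0.43), O8-C5 at 2.24 Å (0.25). As for the position of the saddle point, the transition state lies at 38% of the stretch of the path in which the bonds change. The optimised structures yield a barrier in electronic energy above the complex of the two partners at B3LYP-D3(BJ)/def2-SVP in the gas phase that comes to 8.2 kcal/mol. A single-point energy on the same geometry yields a barrier in electronic energy above the complex of the two partners at ωB97M-V/def2-TZVP//B3LYP-D3(BJ)/def2-SVP in the gas phase that comes to 12.1 kcal/mol.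

Beyond the saddle point the same two contacts remain the things to watch, now on the product side of the profile, where the ring takes on its final bonding. The computed path shows that at 76% of the stretch of the path in which the bonds change the electronic energy at B3LYP-D3(BJ)/def2-SVP in the gas phase is 8.8 kcal/mol below the complex of the two partners, with C3-C7 at 1.59 Å (bond order 0.92), O8-C5 at 1.85 Å (0.65).

What remains is the question of sequence for the two ring-closing bonds. Over the whole course of the reaction, along the path O8-C5 lags behind C3-C7.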